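I start with the drawing. The reactant is `C[C-:5]1O[C:1](N)=[N+:7](C)[C@@H:3]1O`. I see a ring of five atoms. C5 carries a formal negative charge and a methyl group. Next to it in the ring sits an oxygen, then C1 with its amino group, then N7, which is positive and bears a methyl group, then C3 with its hydroxyl group, and C3 is joined back to C5.

Now the product, `C/[C:5](O/[C:1](N)=[N:7]/C)=[CH:3]\O`. It is an open chain. The ring oxygen still links C5 and C1. What is gone? C3-N7 breaks. That is the one bond that breaks as drawn, and I find nothing newly formed. The charges have gone as well. C5-C3 rises to a double bond. The reacting atoms form a ring of five atoms at the transition state.

I want a number for the climb before I look at this molecule's own saddle point. For that I need relatives. What makes them relatives, and how many are counted?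

What makes these reactions one class: C3-N7 breaks, and C5-C3 and C1-N7 change their bond order; one reactant molecule; the RGD1 data set, computed anew at B3LYP-D3(BJ)/def2-SVP. Nothing else is shared by rule. The numbers of the class are counted over 33 of the reactions of this class from the RGD1 data set that we have computed anew, drawn by lot, each with a path of our own that joins its two ends.

An energy comes next, and the convention goes first: unless something else is named, an energy here is an electronic energy at ωB97M-V/def2-TZVP on geometries from B3LYP-D3(BJ)/def2-SVP in the gas phase, and a barrier is counted from the minimum at the reactant end of the path.

How close does such a card come when it is asked about its own members? The count gives a mean absolute error of 2.7 kcal/mol for the card's own estimate of the barrier in electronic energy (the median of the other members), each member left out in turn. I keep that figure beside whatever comes next.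

Now the anchor. The computed members have a median barrier of the class of 10.2 kcal/mol in electronic energy above the minimum at the reactant end of the path. How wide is the spread around it? At one end stands a 10th-percentile barrier of the class of 7.0 kcal/mol. At the other end stands a 90th-percentile barrier of the class of 16.2 kcal/mol. The energy change across these paths is also counted, with a median reaction energy of the class of -50.7 kcal/mol in electronic energy.

A median is not this reaction's barrier. What does the card say for my ring? Here the class card's estimate of 10.2 kcal/mol for the barrier in electronic energy above the minimum at the reactant end of the path at ωB97M-V/def2-TZVP//B3LYP-D3(BJ)/def2-SVP in the gas phase, made without this reaction, came out 3.9 kcal/mol too high.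

Then the molecule itself. Its own path has a barrier of 6.3 kcal/mol in electronic energy above the minimum at the reactant end of the path at ωB97M-V/def2-TZVP//B3LYP-D3(BJ)/def2-SVP in the gas phase. Across the whole path I find a reaction energy of -33.0 kcal/mol in electronic energy between the minima at the two ends of the path at ωB97M-V/def2-TZVP//B3LYP-D3(BJ)/def2-SVP in the gas phase. Where on the path does the saddle point lie? In the calculation the transition state is early.

The breaking bond is what remains. How far apart are C3 and N7 at the top? The card holds a median C3-N7 length of 1.83 Å at the transition states of the class and a 10th-percentile C3-N7 length of 1.73 Å. For my case, the class card's estimate of 1.84 Å for C3-N7 at the transition state, made without this reaction, came out 0.12 Å too long. The optimised saddle point of this reaction has C3-N7 at 1.72 Å at the transition state.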